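`N#C[C:5]#[CH:6].C1CO[BH:7]O1`

We have three bonds on the board: C6-B7 and C5-H7 have to form, and B7-H7 has to break, in `N#C[C:5]#[CH:6].C1CO[BH:7]O1>>N#C/[CH:5]=[CH:6]/[B:7]1OCCO1`.

Let us read the two sides slowly. On the left stands `[CH:6]#[C:5]C#N`, a chain of three carbons with a nitrogen at its end. C5 carries the cyano group, C6 carries one hydrogen of its own, and C6-C5 is drawn as a triple bond. Its partner is `[BH:7]1OCCO1`, a five-membered ring. B7 is the ring atom that holds H7, and it is bonded to both ring oxygens. On the right stands `N#C/[CH:5]=[CH:6]/[B:7]1OCCO1`. There C6 holds the boron ring, C5 holds the former H7 and the cyano group, and C6-C5 is drawn as a double bond. So H7 passes from B7 to C5, and C6 becomes a neighbour of B7. Each carbon of the triple bond receives one new bond. The ring stands unchanged on both sides as drawn, and so does the cyano group. Every atom of both partners is found again on the right.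

The step drawn here, read from left to right, is a hydroboration of an alkyne by a free monomeric borane, boron and hydrogen adding to one side over four centres.

Before we walk the path, two conventions. Unless something else is named, an energy here is an electronic energy at B3LYP-D3(BJ)/def2-SVP in the gas phase and a barrier is counted from the complex of the two partners. By bond order is meant the Wiberg bond order in the IAO basis.

Three matters are open on this board: where along the path the transition state lies, how high it stands, and how far the bonds have come there.

We walk from the reactant end, and our eyes go to C6, B7, C5 and H7. 24% of the way along the stretch of the path in which the bonds change, the electronic energy at B3LYP-D3(BJ)/def2-SVP in the gas phase lies 39.9 kcal/mol above the complex of the two partners; C6-B7 measures 1.96 Å (bond order 0.32), C5-H7 measures 1.96 Å (0.03), B7-H7 measures 1.22 Å (0.82).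

Now we stop at the saddle point and ask the plain question of place: where along the path does the transition state lie? The transition state lies at 36% of the stretch of the path in which the bonds change.

How high does it stand? The calculation gives a barrier of 45.9 kcal/mol above the complex of the two partners, in electronic energy at B3LYP-D3(BJ)/def2-SVP in the gas phase. Beside it stands a barrier of 45.9 kcal/mol above the complex of the two partners, in electronic energy at ωB97M-V/def2-TZVP//B3LYP-D3(BJ)/def2-SVP in the gas phase.

How far have C6-B7, C5-H7 and B7-H7 come there, taken as a group? At the transition state the three forming and breaking bonds stand, on average, at 34% of their change in bond order; under 40% counts as early and over 60% as late, so it is early; the per cent of the stretch measures something else, the place on the way.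

And of the two new bonds, which has come further there, C6-B7 or C5-H7? C6-B7 is further along than C5-H7 at the transition state.

Then we return to the same four atoms, C6, B7, C5 and H7. 98% of the way along the stretch of the path in which the bonds change, the electronic energy at B3LYP-D3(BJ)/def2-SVP in the gas phase lies 10.9 kcal/mol below the complex of the two partners; C6-B7 measures 1.53 Å (bond order 0.93), C5-H7 measures 1.11 Å (0.86), B7-H7 measures 2.00 Å (0.04).

The point at 98% of that stretch is not the path's end: its energy stands 39.3 kcal/mol above the minimum at the product end of the path. The step has a reaction energy that comes to -50.2 kcal/mol between the minima at the two ends of the path, in electronic energy at B3LYP-D3(BJ)/def2-SVP in the gas phase.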